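Two ketenes stand on the left: at one, the central carbon has a plain methylene next to it; at the other, the carbon next to the central carbon bears a trifluoromethyl group and one hydrogen. The reaction as drawn is `O=[C:3]=[CH2:7].FC(F)(F)C=[C:4]=[O:5]>>O=[C:3]1[CH2:7]/[C:4](=C/C(F)(F)F)[O:5]1`. As drawn, from left to right, this step is a [2+2] cycloaddition of two ketenes to a 4-alkylidene beta-lactone (the diketene type). In the first ketene, `[CH2:7]=[C:3]=O`, C3 is the central carbon, doubly bonded to its own oxygen and to the methylene carbon C7. In the second, `[O:5]=[C:4]=CC(F)(F)F`, C4 is the central carbon, doubly bonded to O5 and to the substituted carbon. The right side is one molecule, `O=[C:3]1[CH2:7]/[C:4](=C/C(F)(F)F)[O:5]1`, with a four-membered ring. Two bonds form: C7-C4 joins the methylene carbon to the central carbon of the ketene with the trifluoromethyl group, and C3-O5 joins the other central carbon to the oxygen of that same ketene. C7-C3 drops to a single bond, and C4-O5 drops to a single bond. On the product side, C3 is a carbonyl carbon with ring neighbours C7 and O5, C7 carries two hydrogens, and C4 bears, outside the ring, a double bond to the substituted carbon. A reaction energy is the difference between the separate, relaxed molecules of the two sides; electronic energies in the gas phase are used throughout; one set of geometries, optimised at B3LYP-D3(BJ)/def2-SVP, serves both levels. This step's reaction energy reads -26.1 kcal/mol at B3LYP-D3(BJ)/def2-SVP and -20.2 kcal/mol at B3LYP-D3(BJ)/def2-TZVP, a shift of +5.9 kcal/mol. Among the 134 steps counted for this class, the same change of level shifts the reaction energy by +6.4 kcal/mol in the median, by +5.9 kcal/mol to +7.2 kcal/mol in eight of ten; not among those counted, this step lies at the lower end of that span. As to a further step of the class, its reaction energy at B3LYP-D3(BJ)/def2-SVP plus 6.4 kcal/mol stands for the one at B3LYP-D3(BJ)/def2-TZVP; the margin is 0.8 kcal/mol, as far as that span reaches from the median; what the margin covers is the shift's spread among the counted steps, not the error of either level. Worked on this step, -26.1 kcal/mol plus 6.4 kcal/mol makes -19.7 kcal/mol, where B3LYP-D3(BJ)/def2-TZVP gives -20.2 kcal/mol; 0.5 kcal/mol apart, inside the margin. On the same geometries the more reliable ωB97M-V/def2-TZVP gives this step a reaction energy of -25.8 kcal/mol.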